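`C[C:4]#[N+:1][CH-:8]/[C:3](C)=[N:6]/c1ccc(C#N)cc1`

Methyl groups sit on C4 and on C3, a single hydrogen sits on C8, and N6 carries a phenyl ring with a cyano group para to the nitrogen, all as drawn in `C[C:4]#[N+:1][CH-:8]/[C:3](C)=[N:6]/c1ccc(C#N)cc1>>C[c:4]1[n:1][cH:8][c:3](C)[n:6]1-c1ccc(C#N)cc1`. As drawn, from left to right, this step is a ring closure of a C-imidoyl nitrile ylide to an imidazole.

Reading the left side along the chain, for later me: C4 holds its methyl group and is joined to N1 by a triple bond. N1 bears the formal plus charge and is singly bonded to C8. C8 bears the formal minus charge and its hydrogen, and it is singly bonded to C3. C3 holds the second methyl group and is double-bonded to N6. N6 has two neighbours, C3 and the phenyl ring. So the five atoms C4, N1, C8, C3 and N6 make an open chain, with C4 and N6 at its two ends. The phenyl ring and the cyano group hold none of the bonds that change.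

One new bond is needed: C4-N6 forms, and that joins the two ends of the chain. C3-N6 drops to a single bond. C8-C3 rises to a double bond. C4-N1 starts as the triple bond and ends as a double bond in the localised drawing of the product.

New in the product is a five-membered ring, in which C4 now sits between N1 and N6 and N6 bears the phenyl ring as a ring nitrogen, and the two formal charges are gone.

Counted from the reactant at its lowest located minimum: electronic energies, gas phase, geometries from B3LYP-D3(BJ)/def2-SVP throughout. -1.1 kcal/mol: by so much this step's barrier moves from M06-2X/def2-TZVP, 2.0 kcal/mol, to ωB97M-V/def2-TZVP, 0.9 kcal/mol. The 40 steps of its class computed alike show -1.4 kcal/mol in the median for that change, eight of ten between -1.9 kcal/mol and +1.0 kcal/mol: this step lies inside that span. What to allow for on a next step of this class computed alike: 2.4 kcal/mol around the barrier at M06-2X/def2-TZVP with the class's median added, as in eight of ten or more of these steps. For this step too the sum came within the allowance: 0.6 kcal/mol, 0.3 kcal/mol from its barrier at ωB97M-V/def2-TZVP; without the median added the miss is 1.1 kcal/mol; this step is itself among the 40 steps counted.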